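The step `O=[C:7]1[CH:9]=[CH:5][C@@H:1]1OC(F)(F)F>>O=[C:7]=[CH:9]/[CH:5]=[CH:1]/OC(F)(F)F` needs one bond broken, C7-C1, and no bond made between atoms that stood apart. On the left I count a four-membered ring of C7, C9, C5 and C1. C7 carries the carbonyl oxygen, C9 and C5 share the ring double bond, and C1 carries one hydrogen and the trifluoromethoxy group. C1 is a stereocentre as drawn. On the right the ring is gone and the same four carbons form an open chain. C7 keeps its oxygen and C1 keeps its trifluoromethoxy group. The three fluorines stay on their own carbon, so nothing happens at that end of the molecule as drawn. Nothing is added and nothing leaves: both sides hold the same atoms. C7-C9 rises to a double bond. C5-C1 rises to a double bond. C9-C5 drops to a single bond. So the carbonyl carbon C7 ends up with a double bond on each side, and the drawing has no stereocentre at C1 any more.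

The step drawn here, read from left to right, is an electrocyclic ring opening of a cyclobutenone to a vinylketene.

I want three things from the path: how high the climb is, where the transition state lies, and how C7-C1 stands along the way. Two conventions come next. What follows is electronic energy at B3LYP-D3(BJ)/def2-SVP in the gas phase, with each barrier counted from the minimum at the reactant end of the path, wherever nothing else is named. The bond orders are of Wiberg's kind, in the IAO basis. The path runs in one stage.

The bond to watch is C7-C1, the link the ring has to lose. On that bond, 1% into the stretch of the path in which the bonds change, the electronic energy at B3LYP-D3(BJ)/def2-SVP in the gas phase stands at 4.3 kcal/mol above the minimum at the reactant end of the path; C7-C1 is 1.66 Å long (bond order 0.84).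

For anyone planning this step, where does the transition state lie? The transition state comes at 63% of the stretch of the path in which the bonds change. And how high is it? The climb comes out as a barrier of 20.8 kcal/mol above the minimum at the reactant end of the path, in electronic energy at B3LYP-D3(BJ)/def2-SVP in the gas phase. Beside that stands a barrier of 24.1 kcal/mol above the minimum at the reactant end of the path, in electronic energy at ωB97M-V/def2-TZVP//B3LYP-D3(BJ)/def2-SVP in the gas phase.

Where along that stretch does the change in C7-C1 reach its midpoint? C7-C1 is half changed at 59% of the stretch of the path in which the bonds change. Is the transition state early, central or late, going by that breaking bond? Early or late is judged here by the bond order: the breaking bond has come 58% of its way at the transition state (early under 40%, late over 60%), which makes it central; the place on the way, in per cent of the stretch, is a second measure.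

Now look again at C7-C1: 99% into the stretch of the path in which the bonds change, the electronic energy at B3LYP-D3(BJ)/def2-SVP in the gas phase stands at 9.2 kcal/mol above the minimum at the reactant end of the path; C7-C1 is 2.46 Å long (bond order 0.10). From the point at 99% of that stretch the energy has 15.2 kcal/mol yet to fall to the minimum at the product end of the path. The step has a reaction energy that comes to -6.0 kcal/mol between the minima at the two ends of the path, in electronic energy at B3LYP-D3(BJ)/def2-SVP in the gas phase.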